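A: Begin at the reactant end of the path, with every bond still as drawn: `C/[CH:4]=[CH:5]\[CH2:1][O:3]O>>C[C@@H:4]([O:3]O)[CH:5]=[CH2:1]`. On the left, C1 is a methylene carbon. It holds the hydroperoxy group through O3, and it is joined to C5, which is double-bonded to C4. C4 carries the methyl group.

B: And on the right?

A: O3 is now bonded to C4, so the hydroperoxy group has gone from one end of the three-carbon chain C1, C5, C4 to the other. C1 is now a methylene end, double-bonded to C5, and C4 has become a stereocentre.

B: Then list the changes.

A: C4-O3 forms and C1-O3 breaks. C5-C4 drops to a single bond, and C1-C5 rises to a double bond. At the transition state, the reacting atoms form a ring of four atoms: O3, C1, C5 and C4.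

B: What conventions do we use for the numbers?

A: Energies are given in electronic energy at B3LYP-D3(BJ)/def2-SVP in the gas phase, unless something else is named, and a barrier is counted from the minimum at the reactant end of the path. Also, by bond order is meant the Wiberg bond order in the IAO basis.

B: Look at O3 with C1 and C4. Where do those two carbons stand on the way up?

A: At 26% of the stretch of the path in which the bonds change the electronic energy at B3LYP-D3(BJ)/def2-SVP in the gas phase is 45.7 kcal/mol above the minimum at the reactant end of the path, with C4-O3 at 2.38 Å (bond order 0.18), C1-O3 at 1.95 Å (0.61).

B: Where does the transition state lie?

A: The transition state lies at 46% of the stretch of the path in which the bonds change.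

B: How high is it?

A: The climb comes out as a barrier of 51.0 kcal/mol in electronic energy above the minimum at the reactant end of the path at B3LYP-D3(BJ)/def2-SVP in the gas phase, and as a barrier of 57.4 kcal/mol in electronic energy above the minimum at the reactant end of the path at ωB97M-V/def2-TZVP//B3LYP-D3(BJ)/def2-SVP in the gas phase.

B: How far have the two carbon-oxygen bonds come at that saddle point?

A: The two forming and breaking bonds have made 47% of their change in bond order at the transition state, on average: by that measure (under 40% early, over 60% late) it is central; where it lies on the way, in per cent of the stretch, is another measure.

B: Which of the two has moved further there?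

A: At the transition state, C4-O3 is less advanced than C1-O3.

B: Do they change together or one after the other?

A: Along the path C1-O3 changes before C4-O3. Along the path the bonds change in one stage.

B: At what point is each of them half changed?

A: C1-O3 is half changed at 38% of the stretch of the path in which the bonds change, and C4-O3 is half changed at 60% of that stretch.

B: Stay with O3, C1 and C4. Where do they stand toward the close of the stretch?

A: At 97% of the stretch of the path in which the bonds change the electronic energy at B3LYP-D3(BJ)/def2-SVP in the gas phase is 19.1 kcal/mol above the minimum at the reactant end of the path, with C4-O3 at 1.56 Å (bond order 0.86), C1-O3 at 2.46 Å (0.05). The point at 97% of that stretch is not the path's end: its energy stands 20.9 kcal/mol above the minimum at the product end of the path. For the step as drawn, the calculation gives a -1.8 kcal/mol reaction energy in electronic energy between the minima at the two ends of the path at B3LYP-D3(BJ)/def2-SVP in the gas phase.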